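How high is the barrier of this step, and what does its transition state look like?

Begin with what the forecaster could see, and what not. It had the structures, the bonds that change, the level and the medium, and it saw no number of the calculation. We can stand in the same place and read the step as drawn: `F[C:5]([CH:4]=[CH2:3])=[CH2:8].C[C:9](C)=[CH:2]C(=O)C(F)(F)F>>C[C:9]1(C)[CH2:3][CH:4]=[C:5](F)[CH2:8][C@@H:2]1C(=O)C(F)(F)F`. As drawn, from left to right, this step is a Diels-Alder reaction. Partner A is `[CH2:3]=[CH:4][C:5](=[CH2:8])F`, which bears C3, C4, C5 and C8, and partner B is `C[C:9](C)=[CH:2]C(=O)C(F)(F)F`, which bears C2 and C9.

Read the structures slowly. C2 carries the trifluoroacetyl group, C9 carries two methyl groups, and the fluorine sits on C5. Two bonds form, C3-C9 and C8-C2, and a six-membered ring closes. C3-C4, C5-C8 and C9-C2 each drop to a single bond, while C4-C5 rises to a double bond.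

From here the forecaster had to reason. The forecaster reasoned that the trifluoromethyl ketone group should pull electron density out of the alkene of partner B. It reasoned that C9 should then bear the largest acceptor coefficient, and that its bond should normally form ahead of the other. The forecaster argued that the two methyl groups on C9 would resist the approach to C3. The forecaster expected that resistance to push C3-C9 out to a long distance. It expected C8-C2 to tighten up at the same time. The forecaster thought that the cost at C9 would raise the barrier. It judged that bringing partner A into its s-cis form would raise the barrier further. The forecaster concluded that the transition state would be central, since neither bond should be near its final length.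

Now let us go to the saddle point itself, one question at a time. It has a single imaginary frequency of 494i cm-1, and the reacting atoms form a ring of six atoms in an exo arrangement. At the carbon with the two methyl groups, the optimised structure has a C3-C9 distance of 2.01 Å at the transition state. The forecast of 2.48 Å for C3-C9 turned out 0.47 Å too long. On the other side of the ring, the calculation has a C8-C2 distance of 2.54 Å. The forecast of 2.12 Å for C8-C2 turned out 0.42 Å too short. Once the ring is closed, the distances are a C3-C9 distance of 1.54 Å at the product end of the path and a C8-C2 distance of 1.55 Å.

Distances are one measure, and bond orders are another. By bond order is meant the Wiberg bond order in the IAO basis, by charge the IAO charge, at B3LYP-D3(BJ)/def2-SVP. How far have the new bonds come? The saddle point has a C3-C9 bond order of 0.49 at the transition state and a C8-C2 bond order of 0.26. C3-C9 stands at 50% of its change in bond order, and C8-C2 stands at 26% of its change in bond order. The two forming bonds have made 38% of their change in bond order on average. The blind forecast that the transition state would be central does not hold: the saddle point is early. As for the course of the reaction, along the path the bonds change in one stage, and along the path C3-C9 changes before C8-C2. The remaining ring bonds stand at a C4-C5 bond order of 1.34 at the transition state and a C3-C4 bond order of 1.40. Beside them come a C5-C8 bond order of 1.50 and a C9-C2 bond order of 1.31.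

Which way does charge move between the partners? The gap from the HOMO of partner A to the LUMO of partner B at B3LYP-D3(BJ)/def2-SVP, 4.3 eV, is smaller than the gap from the HOMO of partner B to the LUMO of partner A at B3LYP-D3(BJ)/def2-SVP, 6.2 eV. Partner A has given up 0.13 e of charge at the transition state, and partner B has taken up 0.13 e of charge at the transition state.

Energies come next. Here the level is ωB97M-V/def2-TZVP//B3LYP-D3(BJ)/def2-SVP in the gas phase, energies are told in electronic energy and a barrier is measured from the separated molecules, save where something else is named. Each partner pays to reach its shape at the saddle point: the electronic distortion energy of partner A at B3LYP-D3(BJ)/def2-SVP in the gas phase, 21.3 kcal/mol, is larger than that of partner B, 18.8 kcal/mol. Against that payment stands an electronic interaction energy of -24.4 kcal/mol between the two distorted partners at the transition state at B3LYP-D3(BJ)/def2-SVP in the gas phase. The step as a whole has a reaction energy that comes to -41.4 kcal/mol between the separate, relaxed molecules of the two sides, in electronic energy at ωB97M-V/def2-TZVP//B3LYP-D3(BJ)/def2-SVP in the gas phase. That leaves the question you asked at the start. One figure for the climb is a barrier of 15.8 kcal/mol above the separated molecules, in electronic energy at B3LYP-D3(BJ)/def2-SVP in the gas phase. The second figure is a barrier of 22.9 kcal/mol above the separated molecules, in electronic energy at ωB97M-V/def2-TZVP//B3LYP-D3(BJ)/def2-SVP in the gas phase. The blind forecast of 24.0 kcal/mol for the barrier in electronic energy above the separated molecules at ωB97M-V/def2-TZVP//B3LYP-D3(BJ)/def2-SVP in the gas phase turned out 1.1 kcal/mol too high, which counts as a hit.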